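The hydrogen member: `CS[C:4](=[S:3])[O:9][c:8]1ccccc1>>CS[C:4]([S:3][c:8]1ccccc1)=[O:9]`. The isopropoxy member: `CS[C:4](=[S:3])[O:9][c:8]1ccc(OC(C)C)cc1>>CS[C:4]([S:3][c:8]1ccc(OC(C)C)cc1)=[O:9]`.

Taken from left to right as drawn, each of the two reactions is a 1,3 shift of an aryl group from oxygen to sulfur in O-aryl thiono compounds.

Both reactions share the central carbon C4 and the whole set of bond changes, so I write those down once. On the left-hand side, C4 carries a methylthio group, a double bond to S3 and a single bond to O9, and O9 links C4 to the ring carbon C8. S3 is a terminal atom there, bonded to C4 alone. On the right-hand side, S3 is the link between C4 and C8, and O9 is the terminal atom, bonded to C4 alone. The C8-S3 bond forms and the C8-O9 bond breaks. O9-C4 rises to a double bond and C4-S3 drops to a single bond.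

The one group that is changed sits on the ring carbon para to C8. The hydrogen member has a hydrogen there, and the isopropoxy member has an isopropoxy group, joined to the ring through its own oxygen. That position is the same on both sides of each reaction. It is neither on C8 nor next to it: two ring carbons lie between it and C8 on either way round the ring. On the left-hand side the group stands para to the carbon bearing O9, on the right-hand side para to the carbon bearing S3.

Only the medium changes; the reaction energies stay electronic and at B3LYP-D3(BJ)/def2-SVP; in the solvent model no structure is relaxed again: reactants and products stand as optimised in the gas phase; which member has the lower, that is the more negative, reaction energy is said only for differences above 1.0 kcal/mol; right-hand side less left-hand side, taken between the reactant and the product, each at its lowest located minimum: that is either member's reaction energy.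

In the gas phase the reaction energy of the hydrogen member is -13.2 kcal/mol and that of the isopropoxy member -14.2 kcal/mol; with a difference of 1.0 kcal/mol no lower member is named.

In a conductor-like polarizable continuum model of toluene the hydrogen member shows a reaction energy of -12.9 kcal/mol, the isopropoxy member one of -14.0 kcal/mol; the difference comes to 1.1 kcal/mol, and the lower value belongs to the isopropoxy member.

Run the isopropoxy member's reaction forwards and the hydrogen member's backwards, on paper: the energy of that exchange is the isopropoxy member's reaction energy less the hydrogen member's.

Putting the conductor-like model of toluene in place of the gas phase shifts the hydrogen member's reaction energy by +0.3 kcal/mol and the isopropoxy member's by +0.2 kcal/mol: the difference goes from -1.0 kcal/mol to -1.1 kcal/mol, a change of 0.1 kcal/mol.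

For this class the count runs over 160 pairs, which draw on 145 reactions: signs aside, the median is 0.3 kcal/mol for a reaction energy's shift and 0.1 kcal/mol for a difference's change, and 0.3 kcal/mol bounds the change in eight pairs out of ten; for the 60 pairs that can be ranked in the gas phase, the ranking in the conductor-like model of toluene is the same in 53, reversed in none and too close to call in 7; the pairs counted for the class include this pair.

Looking ahead to the next pair of this class, take the difference in the conductor-like model of toluene to be its value in the gas phase: within 0.3 kcal/mol of that value eight times out of ten; the ranking is kept in 53 of 60 ranked pairs; one reaction energy alone shifts by 0.3 kcal/mol in the median, at least double the 0.1 kcal/mol of a difference; whether the continuum model is right in itself, these counts do not say.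

This pair's own difference changes by 0.1 kcal/mol between the two settings, within the rule's 0.3 kcal/mol; and a ranking is possible in the conductor-like model of toluene (the isopropoxy member lower) but not in the gas phase.

How often such an estimate holds was counted on some computed cases of the class; for further cases it may hold less often.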